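`[CH:1]#[CH:6].C1COC([S:9][OH:3])O1>>C1COC([S@:9]([CH:6]=[CH2:1])=[O:3])O1`

`[CH:1]#[CH:6].C1CC([S:9][OH:3])C1>>C1CC([S@:9]([CH:6]=[CH2:1])=[O:3])C1`

Read from left to right, both reactions drawn here are of one class: each is a syn addition of a sulfenic acid to an alkyne over five centres, giving the vinyl sulfoxide.

In the 1,3-dioxolan-2-yl member and the cyclobutyl member alike, one partner is acetylene, with carbons C1 and C6, and the other is a sulfenic acid, in which sulfur S9 carries the oxygen O3, and O3 carries the hydrogen H3. The bookkeeping at the reacting atoms is the same for both: two bonds form and one breaks. C6-S9 forms, C1-H3 forms, and O3-H3 breaks. C1-C6, a triple bond in acetylene, is a double bond in the product, and O3-S9 goes from a single to a double bond. The one thing changed is the group on S9, and S9 is an atom that gains a bond. The 1,3-dioxolan-2-yl group is a five-membered ring of three carbons and two oxygens, attached through the carbon that stands between the two oxygens. The cyclobutyl group is a four-membered ring of carbons. Each product is a vinyl sulfoxide, with O3, the vinyl group and the ring group all on S9.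

At 1.0 kcal/mol or less a gap counts as too close to call; all barriers here come from one level, B3LYP-D3(BJ)/def2-SVP, in the gas phase; for either member a barrier is the height above the separated molecules; no structure is optimised anew for the other kind of energy: geometries and harmonic frequencies are those of B3LYP-D3(BJ)/def2-SVP; for the free energies every molecule counts as an ideal gas at 1 atm and 298.15 K; two freely moving molecules have become one body at the saddle point, which trades translation and rotation for vibration, and the free energy counts this trade where the electronic energy does not. In electronic energy one finds a barrier of 8.9 kcal/mol for the 1,3-dioxolan-2-yl member and of 7.5 kcal/mol for the cyclobutyl member; between the two lies a gap of 1.4 kcal/mol, the cyclobutyl member being the lower. The 1,3-dioxolan-2-yl member's barrier stands at 17.8 kcal/mol and the cyclobutyl member's at 16.7 kcal/mol in free energy, a gap of 1.1 kcal/mol with the cyclobutyl member as the lower. Going from electronic energy to free energy, the barrier of the 1,3-dioxolan-2-yl member moves by +8.9 kcal/mol, that of the cyclobutyl member by +9.2 kcal/mol: the gap (the cyclobutyl member's barrier less the 1,3-dioxolan-2-yl member's) goes from -1.4 kcal/mol to -1.1 kcal/mol and so moves by 0.3 kcal/mol. With 212 pairs of 169 reactions of this class counted, a barrier's move has a median size of 10.8 kcal/mol, a gap's move one of 0.3 kcal/mol, and eight of ten gaps move by no more than 0.7 kcal/mol; of the 99 pairs whose gap is called in electronic energy, the order is kept in free energy by 86, turned round by none and too close to call for 13; this pair is among those counted. If a further pair of this class is in question, what the gap is in electronic energy serves as the estimate in free energy, and 0.7 kcal/mol is what eight of ten keep within; against a gap's 0.3 kcal/mol, a barrier's own median move is 10.8 kcal/mol: twice as much or more; these numbers leave aside how near the harmonic treatment comes to the truth. Here the gap moves by 0.3 kcal/mol and so lies within the 0.7 kcal/mol that eight of ten keep; and the order stands: the lower barrier is the cyclobutyl member's in electronic energy and in free energy.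

How often such an estimate holds was counted on some computed cases of the class; for further cases it may hold less often.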